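`Cl[C:7]#[N+:9][O-:6].COC(=O)C1=CC(=O)[CH:1]=[CH:4]C1=O`

A chlorine atom sits on C7, and a ring carbonyl group stands next to each of C1 and C4, in the reaction `Cl[C:7]#[N+:9][O-:6].COC(=O)C1=CC(=O)[CH:1]=[CH:4]C1=O>>COC(=O)C1=CC(=O)[C@H:1]2[O:6][N:9]=[C:7](Cl)[C@H:4]2C1=O`. As drawn, from left to right, this step is a 1,3-dipolar cycloaddition of a nitrile oxide to an alkene. The nitrile oxide is chloronitrile oxide, a chain of chlorine, C7, N9 and O6, with a triple bond at C7-N9, a formal positive charge on N9 and a formal negative charge on O6. The other reactant is a benzoquinone: a six-membered carbon ring with two carbonyl groups opposite each other and a methyl ester group on one ring carbon. That ring holds two carbon-carbon double bonds. One joins C1 and C4, each of which carries a hydrogen; the other joins the ester-bearing carbon to a carbon that carries a hydrogen. The carbonyl carbon attached to C4 is bonded to the ester-bearing carbon, whereas the carbonyl carbon attached to C1 is bonded to the hydrogen-bearing carbon of that second double bond. Two bonds form: C7-C4 links the carbon of the nitrile oxide to the quinone, and O6-C1 links its oxygen. C4-C1 drops to a single bond. C7-N9, drawn triple in the reactant, is drawn double in the product, and the formal charges on N9 and O6 are gone. The product is a bicycle, in which an isoxazoline ring of five atoms, O6, N9, C7, C4 and C1, shares C4-C1 with the six-membered carbon ring. C1 and C4 are drawn there as stereocentres, each with one hydrogen. Each reaction energy is taken between the separate, relaxed molecules of the two sides; the two levels differ in how the energy is computed, not in the structures: the geometries are those of B3LYP-D3(BJ)/def2-SVP; electronic energies in the gas phase are used throughout. This step's reaction energy is -43.4 kcal/mol at B3LYP-D3(BJ)/def2-SVP and -51.5 kcal/mol at ωB97M-V/def2-TZVP; the shift is -8.1 kcal/mol. Over 1,539 counted steps of this class, the shift has its median at -7.2 kcal/mol; -9.6 kcal/mol to -5.8 kcal/mol holds eight of ten; this step is among those counted and lies inside that span. On a further step of the class, the class's rule gives that step's reaction energy at ωB97M-V/def2-TZVP as the one at B3LYP-D3(BJ)/def2-SVP less 7.2 kcal/mol, allowing 2.4 kcal/mol, that span's farthest reach from its median; such a margin covers the move from one level to the other and says nothing of the error left at the second. Worked on this step, -43.4 kcal/mol less 7.2 kcal/mol makes -50.6 kcal/mol, where ωB97M-V/def2-TZVP gives -51.5 kcal/mol; the two values lie 0.9 kcal/mol apart, inside the margin.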